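`c1ccc(C[C:9](/[CH:4]=[CH:1]\[CH:6]=[CH2:8])=[CH2:5])cc1`

A benzyl group sits on C9 in `c1ccc(C[C:9](/[CH:4]=[CH:1]\[CH:6]=[CH2:8])=[CH2:5])cc1>>c1ccc(C[C:9]2=[CH:4][CH:1]=[CH:6][CH2:8][CH2:5]2)cc1`, and it is the one substituent on the six-carbon chain that reacts. Its methylene carbon links C9 to a phenyl ring, which stands outside that chain. C5, attached to C9, and C8, at the far end, are terminal methylene carbons with two hydrogens each; C4, C1 and C6 each bear one hydrogen. The starting molecule is an open-chain triene, with double bonds between C9 and C5, between C4 and C1, and between C6 and C8. The middle one is drawn cis, with C9 and C6 on the same side. The two methylene ends join: C8-C5 forms. No bond breaks outright. The double bonds shift along the chain: C9-C5 drops to a single bond, C1-C4 drops to a single bond and C8-C6 drops to a single bond, while C4-C9 rises to a double bond and C6-C1 rises to a double bond. The product is a ring of six carbons with two double bonds, and C5 and C8, now joined, are ring methylene groups.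

Of this reaction's class 39 reactions are computed by us and summarised on a card (the numbers of one class's reactions, counted together); each is, as drawn, a 6 pi electrocyclic ring closure; they all start from a 2-substituted hexatriene. The setting: electronic energy, ωB97M-V/def2-TZVP//B3LYP-D3(BJ)/def2-SVP, the gas phase; a barrier is measured from the minimum at the reactant end of the path. The card's median barrier is 23.0 kcal/mol, and eight of ten of its barriers lie between 21.2 kcal/mol and 24.3 kcal/mol. The card's test on itself: each member is left out in turn and given the median of the others; the mean absolute error is 1.0 kcal/mol, and 92% of the estimates lie within two kcal/mol. The other members' median gives this reaction 22.9 kcal/mol. The barrier that the calculation finds for this reaction is 24.3 kcal/mol. Held against the range that eight in ten of the card's barriers fill, this barrier lies at its upper edge, within 0.1 kcal/mol of that end. At 1.4 kcal/mol too low, the estimate's miss is larger than the card's mean error of 1.0 kcal/mol. At the saddle point, in eight of ten of the card's reactions C8-C5 measures between 2.27 Å and 2.29 Å; the card's estimate is 2.28 Å, the calculated length 2.28 Å.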